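`CC[C@@H]1[C@@H](C)[C@@H:8]2[N:6]=[N:3][C@H:2]1[CH:5]=[N:4]2`

The bonds that have to be broken are C2-N3 and N6-C8, in the reaction `CC[C@@H]1[C@@H](C)[C@@H:8]2[N:6]=[N:3][C@H:2]1[CH:5]=[N:4]2>>CC[C@@H]1[C@@H](C)[CH:8]=[N:4][CH:5]=[CH:2]1.[N:3]#[N:6]`. As drawn, from left to right, this step is a retro-Diels-Alder loss of dinitrogen from the bicyclic adduct of an azine and an alkene. The reactant `CC[C@@H]1[C@@H](C)[C@H:8]2[N:4]=[CH:5][C@@H:2]1[N:3]=[N:6]2` is a bicycle with C2 and C8 as its bridgeheads, each carrying one hydrogen. Between them run a bridge of N3 and N6, doubly bonded to each other; a bridge of C5 and N4, also doubly bonded to each other, with C5 on C2 and N4 on C8; and a bridge of two saturated carbons. The bridge carbon on C2 bears an ethyl group, and the bridge carbon on C8 bears a methyl group. C5 carries one hydrogen, and N3, N4 and N6 carry none. The products are dinitrogen, `[N:3]#[N:6]`, made up of N3 and N6, and `CC[C@H]1[CH:2]=[CH:5][N:4]=[CH:8][C@@H]1C`, a six-membered ring with one ring nitrogen. No bond forms between atoms that are apart in the reactant. N3-N6 rises to a triple bond. C2-C5 rises to a double bond, and C8-N4 rises to a double bond. N4-C5 drops to a single bond. A reaction energy is the difference between the separate, relaxed molecules of the two sides; all energies are electronic energies in the gas phase; one set of geometries, optimised at B3LYP-D3(BJ)/def2-SVP, serves both levels. This step's reaction energy is -33.7 kcal/mol at B3LYP/def2-SVP and -29.3 kcal/mol at B3LYP-D3(BJ)/def2-SVP: the reaction energy shifts by +4.4 kcal/mol. In this class, with 538 steps counted, the same change of level shifts the reaction energy by +5.4 kcal/mol in the median, by +4.8 kcal/mol to +5.9 kcal/mol in eight of ten; this step is among those counted and lies under that span. On a further step of the class, add 5.4 kcal/mol to the value at B3LYP/def2-SVP, and the result estimates that step's reaction energy at B3LYP-D3(BJ)/def2-SVP, with a margin of 0.6 kcal/mol (how far that span reaches from its median); what the margin covers is the shift's spread among the counted steps, not the error of either level. Worked on this step, -33.7 kcal/mol plus 5.4 kcal/mol makes -28.3 kcal/mol; the calculation at B3LYP-D3(BJ)/def2-SVP has -29.3 kcal/mol, 1.0 kcal/mol away, outside the margin.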